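Let us put the step on the board and read it slowly: `COC(=O)[C@:7]12O[C@H:1]([CH:3]=[CH:9]1)[C:6](C(F)(F)F)=[C:5]2C(F)(F)F>>COC(=O)[c:7]1o[cH:1][c:6](C(F)(F)F)[c:5]1C(F)(F)F.[CH:9]#[CH:3]`. As drawn, from left to right, this step is a retro-Diels-Alder loss of an alkyne from a 7-oxanorbornadiene to a furan.

The forecaster reasoned that the gain of the furan ring should drive this step. It expected the alkyne to be the cost, and it thought the two trifluoromethyl groups should favour the furan and lower the climb somewhat.

Now we read the labels, because everything we say next hangs on them. C7 and C1 are the two bridgeheads, joined through the ring oxygen. C7 carries the ester group and C1 carries a hydrogen. C5 and C6 form the double bond with the two trifluoromethyl groups, and C3 and C9 form the other double bond, the unit that leaves as the alkyne. The bonds that must break are C7-C9 and C1-C3.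

The forecaster argued that the ester group should stabilise developing radical or dipolar character at C7. It concluded that C7-C9 should be the longer of the two bonds at the transition state. The forecaster pictured both bonds as substantially stretched there, and it expected the geometry to resemble the separated fragments more than the reactant. It judged that the transition state would be late.

Let us turn to the calculation and begin with the energies. Energies are given in enthalpy at PBE0-D3(BJ)/def2-SVP//B3LYP-D3(BJ)/def2-SVP in the gas phase, unless something else is named, and a barrier is counted from the minimum at the reactant end of the path. Across the whole step we have a reaction energy in enthalpy between the minima at the two ends of the path at PBE0-D3(BJ)/def2-SVP//B3LYP-D3(BJ)/def2-SVP in the gas phase that comes to 15.3 kcal/mol. Now for the climb itself: keeping the structures of the saddle point and of the minima on both sides as B3LYP-D3(BJ)/def2-SVP gave them, the barrier in enthalpy above the minimum at the reactant end of the path in the gas phase is 31.9 kcal/mol at B3LYP-D3(BJ)/def2-SVP, 33.5 kcal/mol at B3LYP-D3(BJ)/6-31G(d), 36.2 kcal/mol at PBE0-D3(BJ)/def2-TZVP, 37.2 kcal/mol at ωB97M-V/def2-TZVP and 37.1 kcal/mol at PBE0-D3(BJ)/def2-SVP. The blind forecast of 33.0 kcal/mol for the barrier in enthalpy above the minimum at the reactant end of the path at PBE0-D3(BJ)/def2-SVP//B3LYP-D3(BJ)/def2-SVP in the gas phase came out 4.1 kcal/mol too low.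

Next we look at the two bridge bonds. In the optimised reactant the calculation has a C7-C9 distance of 1.55 Å at the reactant end of the path and a C1-C3 distance of 1.55 Å. We move to the saddle point, which has a C7-C9 distance of 2.15 Å at the transition state. The forecast of 2.28 Å for C7-C9 came out 0.13 Å too long, which counts as a hit. Beside it we write a C1-C3 distance of 2.11 Å. The forecast of 2.15 Å for C1-C3 came out 0.04 Å too long, which counts as a hit. Let us set the pair side by side on the board: C7-C9 at the transition state, 2.15 Å, is longer than C1-C3, 2.11 Å.

Distances alone leave us asking how far the electrons have moved, so we need one more convention: by bond order is meant the Wiberg bond order in the IAO basis, by charge the IAO charge, at B3LYP-D3(BJ)/def2-SVP. The saddle point carries a bond order of 0.38 for C7-C9 at the transition state and a bond order of 0.41 for C1-C3. Around the furan ring in the making we find a bond order of 1.24 for C7-C5, a bond order of 1.26 for C6-C1 and a bond order of 1.50 for C5-C6. In the departing unit we note a bond order of 2.47 for C3-C9.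

What shape does the path take? The path has a single stage. We also note a synchronicity of 0.98 at the transition state. Comparing the two bridge bonds, at the transition state, C7-C9 and C1-C3 are about equally far along. C7-C9 stands at 61% of its change in bond order at the transition state, and C1-C3 stands at 58% of its change in bond order. On average the two breaking bonds stand at 59% of their change in bond order. The blind forecast that the transition state would be late does not hold: this is a central transition state.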